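Let us put the step on the board: `[H]/[N:4]=[CH:3]/[C:9](C)(O)[C:1](N)=O>>C/[C:9](O)=[CH:3]/[NH:4][C:1](N)=O`. The forecaster pictured the carbamoyl group moving from C9 across C3 to N4.

Let us read the drawing with that picture in mind. In the reactant, C9 carries a methyl group, a hydroxyl group, the amide carbon C1 and C3, and C3 is doubly bonded to N4, which holds a hydrogen. In the product, C9 still has its methyl and hydroxyl groups, C3 is doubly bonded to C9, and N4 is bonded to both C3 and C1. C1 keeps its oxygen and its amino group on both sides. So in this one step C1-C9 breaks and N4-C1 forms, while C9-C3 rises to a double bond and N4-C3 drops to a single bond. At the transition state the reacting atoms form a ring of four atoms: C1, C9, C3 and N4.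

The forecaster argued that orbital overlap would be poor in a shift of this kind along three atoms. It expected that poor overlap to push the barrier up. The forecaster thought that two features should ease the shift. It reasoned that the nitrogen lone pair could add into the pi system of the carbonyl carbon C1. It reasoned that the departure of C9 should be helped by its hydroxyl group and by the enol taking shape. Even so, the forecaster argued that breaking a carbon-carbon sigma bond with no push from acid or base should be costly. From that balance the forecaster guessed a figure for the barrier. The forecaster expected C1-C9 to be stretched well beyond a normal single bond at the transition state. It expected N4-C1 to be shorter than that but still short of its final length. The forecaster concluded that both bonds would have come about equally far, and it concluded that the transition state would be central.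

Now the calculation. Its saddle point carries a single imaginary frequency of 747i cm-1, and the path runs in one stage. We look next at the motion along that frequency. C1-C9 makes up 80% of the stretching of the two forming and breaking bonds in the imaginary mode, and N4-C1 makes up 20% of the stretching of the two forming and breaking bonds in the imaginary mode.

How high does the path climb? We fix the convention on the board: barriers are counted from the minimum at the reactant end of the path; unless something else is named they are given in electronic energy, in the gas phase, at ωB97M-V/def2-TZVP//B3LYP-D3(BJ)/def2-SVP. Keeping the structures of the saddle point and of the minima on both sides as B3LYP-D3(BJ)/def2-SVP gave them, the barrier in electronic energy above the minimum at the reactant end of the path in the gas phase is 67.8 kcal/mol at B3LYP-D3(BJ)/def2-SVP, 70.1 kcal/mol at M06-2X/def2-TZVP and 69.9 kcal/mol at ωB97M-V/def2-TZVP. The blind forecast of 36.0 kcal/mol for the barrier in electronic energy above the minimum at the reactant end of the path at ωB97M-V/def2-TZVP//B3LYP-D3(BJ)/def2-SVP in the gas phase came out 33.9 kcal/mol too low. For the two ends of the path we write down a reaction energy in electronic energy between the minima at the two ends of the path at ωB97M-V/def2-TZVP//B3LYP-D3(BJ)/def2-SVP in the gas phase that comes to -5.7 kcal/mol.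

Now the lengths, beginning with the bond that is going. We start on the reactant side with C1-C9 at 1.56 Å at the reactant end of the path. At the transition state the optimised structure has C1-C9 at 2.01 Å at the transition state. The forecast of 2.05 Å for C1-C9 came out 0.04 Å too long, which counts as a hit.

The new bond closes the path with N4-C1 at 1.40 Å at the product end of the path. At the transition state we read N4-C1 at 1.55 Å at the transition state. The forecast of 1.90 Å for N4-C1 came out 0.35 Å too long.

What about the charges and the bond orders? We need one convention for them: the bond orders are of Wiberg's kind, in the IAO basis and the charges are IAO charges, at B3LYP-D3(BJ)/def2-SVP. For N4 the calculation has -0.43 e on N4 at the reactant end of the path and -0.25 e on N4 at the transition state. The carbon C1 shows 0.42 e on C1 at the reactant end of the path and 0.43 e on C1 at the transition state. The carbon C9 shows 0.17 e on C9 at the reactant end of the path and 0.11 e on C9 at the transition state.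

Now we ask how far each bond has come. The saddle region has an N4-C1 bond order of 0.79 and a C1-C9 bond order of 0.43. Beside them stand a C9-C3 bond order of 1.18 and an N4-C3 bond order of 1.57. N4-C1 has covered 73% of the way to its product bond order, and C1-C9 has covered 53% of the way to its product bond order. At the transition state, N4-C1 is further along than C1-C9, and along the path C1-C9 lags behind N4-C1. The two bonds have therefore advanced less evenly than the forecaster expected. The two forming and breaking bonds have made 63% of their change in bond order on average at the transition state. The blind forecast that the transition state would be central does not hold: this is a late transition state.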